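`COC(=O)c1ccc([S@@:7](=[O:6])[S:1][CH3:9])cc1`

The question is how high the barrier of this step stands, and what that figure means when it can be quoted in several kinds of energy and from more than one starting point. On the left, S7 carries the aryl ring with its para ester group, the doubly bonded O6 and the divalent S1. S1 carries the methyl group, whose carbon is C9 and whose named hydrogen is H9. The step as drawn is `COC(=O)c1ccc([S@@:7](=[O:6])[S:1][CH3:9])cc1>>COC(=O)c1ccc([S:7][OH:6])cc1.[S:1]=[CH2:9]`. The step drawn here, read from left to right, is a syn elimination of a thiosulfinate over five centres, giving a thiocarbonyl compound and a sulfenic acid. The H9-O6 bond forms, H9-C9 and S1-S7 break, and C9-S1 rises to a double bond.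

The forecaster pictured O6 as an internal base. The forecaster expected a barrier somewhat below that of a sulfoxide elimination because the bond to break was sulfur-sulfur rather than carbon-sulfur. It reasoned that the reaction energy should be uphill because the weak carbon-sulfur pi bond and the lost sulfur-oxygen double bond would not be repaid by the new oxygen-hydrogen bond.

For the numbers that follow, unless the sentence names something else, read every energy as electronic energy at ωB97M-V/def2-TZVP on geometries from B3LYP-D3(BJ)/def2-SVP in the gas phase and every barrier as measured from the reactant at its lowest located minimum. The calculation gives a 29.6 kcal/mol barrier above the reactant at its lowest located minimum, in electronic energy at ωB97M-V/def2-TZVP//B3LYP-D3(BJ)/def2-SVP in the gas phase. The blind forecast of 29.0 kcal/mol for the barrier in electronic energy above the reactant at its lowest located minimum at ωB97M-V/def2-TZVP//B3LYP-D3(BJ)/def2-SVP in the gas phase was 0.6 kcal/mol too low, which counts as a hit.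

This bare figure is the start of a ladder of energies. The first correction yields a 26.2 kcal/mol barrier above the reactant at its lowest located minimum, in electronic energy with zero-point energy at ωB97M-V/def2-TZVP//B3LYP-D3(BJ)/def2-SVP in the gas phase. Next comes a 25.8 kcal/mol barrier above the reactant at its lowest located minimum, in enthalpy at ωB97M-V/def2-TZVP//B3LYP-D3(BJ)/def2-SVP in the gas phase. The free energy of activation is the difference in free energy between the saddle point and the reactant, the quantity that enters the rate of a step. On this rung the calculation has a 26.5 kcal/mol barrier above the reactant at its lowest located minimum, in free energy (harmonic, 1 atm) at ωB97M-V/def2-TZVP//B3LYP-D3(BJ)/def2-SVP in the gas phase. A change of standard state brings a 26.5 kcal/mol barrier above the reactant at its lowest located minimum, in free energy (harmonic, 1 M) at ωB97M-V/def2-TZVP//B3LYP-D3(BJ)/def2-SVP in the gas phase. The treatment of the low modes brings a 26.6 kcal/mol barrier above the reactant at its lowest located minimum, in free energy (low modes after Grimme, 1 atm) at ωB97M-V/def2-TZVP//B3LYP-D3(BJ)/def2-SVP in the gas phase. The last rung, with the standard state changed once again, carries a 26.6 kcal/mol barrier above the reactant at its lowest located minimum, in free energy (low modes after Grimme, 1 M) at ωB97M-V/def2-TZVP//B3LYP-D3(BJ)/def2-SVP in the gas phase.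

All of these count from the reactant at its lowest located minimum. The path has a starting point of its own, and from there the count arrives at a 29.6 kcal/mol barrier above the minimum at the reactant end of the path, in electronic energy at ωB97M-V/def2-TZVP//B3LYP-D3(BJ)/def2-SVP in the gas phase.

What remains is where the step leads. The step has a reaction energy that comes to 22.0 kcal/mol between the minima at the two ends of the path, in electronic energy at ωB97M-V/def2-TZVP//B3LYP-D3(BJ)/def2-SVP in the gas phase. The same path shows a reaction energy that comes to 12.2 kcal/mol between the minima at the two ends of the path, in electronic energy at B3LYP-D3(BJ)/def2-SVP in the gas phase. The products show a reaction energy that comes to 25.4 kcal/mol between the separate, relaxed molecules of the two sides, in electronic energy at ωB97M-V/def2-TZVP//B3LYP-D3(BJ)/def2-SVP in the gas phase. The blind forecast of 12.0 kcal/mol for the reaction energy in electronic energy between the separate, relaxed molecules of the two sides at ωB97M-V/def2-TZVP//B3LYP-D3(BJ)/def2-SVP in the gas phase was 13.4 kcal/mol too low.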